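Bonds to make and break in `C=[CH:4][NH:6]C.N/[N:8]=[CH:9]/N>>C=[CH:4][N:8](N)[CH:9](N)[NH:6]C`: N6-C9 forms, C4-N8 forms, N6-C4 breaks. What is called its class here: steps of two public data sets, computed anew, whose bonds form, break and change in order between the same elements and in the same pattern as this one's.

One molecule is `C=[CH:4][NH:6]C`: an amine nitrogen, N6, bearing a hydrogen, a methyl group and a vinyl group. C4 is the vinyl carbon attached to N6; it holds one hydrogen and a double bond to a terminal methylene carbon. The other molecule is `N/[CH:9]=[N:8]/N`. N8 and C9 share its double bond. N8 also bears an amino group, and C9 bears a hydrogen and a second amino group. Neither molecule has a ring, and neither carries a formal charge.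

The reacting atoms are C4, N6, C9 and N8, two from each molecule: the single bond N6-C4 from one, the double bond C9-N8 from the other. N6-C4 breaks, and its two ends go to the two ends of the double bond: N6 to C9, C4 to N8. C9-N8 drops to a single bond. At the transition state these reacting atoms form a ring of four atoms. No hydrogen changes place in this step, and the vinyl double bond is drawn the same on both sides.

The two molecules end as one open chain, `C=[CH:4][N:8](N)[CH:9](N)[NH:6]C`, with the vinyl group now on N8. N8 bears that vinyl group, its amino group and C9. C9 is a saturated carbon bearing a hydrogen, an amino group, N6 and N8, and N6 keeps its hydrogen and its methyl group.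

Barriers from the separated molecules, in electronic energy, in the gas phase, on geometries optimised at B3LYP-D3(BJ)/def2-SVP. 67.6 kcal/mol at B3LYP/def2-SVP, 61.5 kcal/mol at B3LYP-D3(BJ)/def2-SVP: this step's barrier moves by -6.1 kcal/mol between the two. In its class, 106 steps computed alike, the same change comes to -6.7 kcal/mol in the median and to between -8.1 kcal/mol and -5.1 kcal/mol in eight of ten: this step lies inside that span. Add the class's median to a barrier at B3LYP/def2-SVP: in eight of ten or more of these steps the sum lay within 1.6 kcal/mol of the barrier at B3LYP-D3(BJ)/def2-SVP; on a next step of the class allow for as much. This step's own sum, 60.9 kcal/mol, misses its barrier at B3LYP-D3(BJ)/def2-SVP by 0.6 kcal/mol: within the allowance; taken as it is, the barrier at B3LYP/def2-SVP misses that at B3LYP-D3(BJ)/def2-SVP by 6.1 kcal/mol; this step is itself among the 106 steps counted.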